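The phenyl member: `O=[C:3]1[CH2:6][C:1](c2ccccc2)=[C:4](Cl)[CH2:9][O:8]1>>O=[C:3]=[O:8].Cl[C:4]([C:1](c1ccccc1)=[CH2:6])=[CH2:9]`

The methoxy member: `CO[C:1]1=[C:4](Cl)[CH2:9][O:8][C:3](=O)[CH2:6]1>>CO[C:1]([C:4](Cl)=[CH2:9])=[CH2:6].O=[C:3]=[O:8]`

Each of the two reactions drawn here, read from left to right, is a retro-hetero-Diels-Alder loss of carbon dioxide from a 3,6-dihydro-2-pyranone to a diene.

The single change between the two structures is the group on C1: the phenyl member carries a phenyl group there, and the methoxy member carries a methoxy group, attached through its oxygen atom. The rest of the two reactants is alike. Each is a cyclic ester, a six-membered ring of five carbon atoms and one oxygen atom. Going round the ring from the carbonyl carbon C3, one meets the methylene carbon C6, then C1, then C4, which bears the chlorine atom, then the methylene carbon C9, and then the ring oxygen O8, bonded to C3. C1 and C4 share the ring's carbon-carbon double bond. In both members two bonds break, C6-C3 and C9-O8. In the same step C1-C4 drops to a single bond, while C6-C1, C4-C9 and O8-C3 each rise to a double bond. The varied group stands on C1, an atom that keeps its three neighbours, and C1 is bonded directly to C6, whose bond to C3 breaks. The products are carbon dioxide, which holds C3, its carbonyl oxygen and O8, and an open-chain diene with methylene ends at C6 and C9, the chlorine atom on C4 and the varied group on C1.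

Electronic energy and the gas phase hold for every barrier here; the geometries come from B3LYP-D3(BJ)/def2-SVP for both levels; which barrier is the lower is said only for gaps over 1.0 kcal/mol; both members' barriers are counted from the reactant at its lowest located minimum. At B3LYP-D3(BJ)/def2-SVP the calculation gives 39.0 kcal/mol for the phenyl member and 32.5 kcal/mol for the methoxy member; between the two lies a gap of 6.5 kcal/mol, the methoxy member being the lower. At ωB97M-V/def2-TZVP, the phenyl member has a barrier of 45.1 kcal/mol and the methoxy member one of 35.8 kcal/mol: the two lie 9.3 kcal/mol apart, and the methoxy member has the lower barrier. Set against B3LYP-D3(BJ)/def2-SVP, ωB97M-V/def2-TZVP moves the phenyl member's barrier by +6.1 kcal/mol and the methoxy member's by +3.3 kcal/mol; the gap, the methoxy member's barrier less the phenyl member's, goes from -6.5 kcal/mol to -9.3 kcal/mol: a move of 2.8 kcal/mol. Among 387 counted pairs that 306 reactions of the class form, a gap moves by 0.6 kcal/mol in the median where a barrier moves by 5.7 kcal/mol (sizes alone), and by 1.3 kcal/mol or less in eight pairs of ten; of the 267 pairs whose gap is called at B3LYP-D3(BJ)/def2-SVP, the order is kept at ωB97M-V/def2-TZVP by 226, turned round by none and too close to call for 41; the count holds this pair too. Should a further pair of this class come up, the estimate of the gap at ωB97M-V/def2-TZVP is the gap at B3LYP-D3(BJ)/def2-SVP, to within 1.3 kcal/mol in eight cases of ten; a single barrier is another matter: its median move, 5.7 kcal/mol, is at least twice the gap's, 0.6 kcal/mol; what is counted is how the change of level carries through a pair, not the error of either level. With 2.8 kcal/mol, the move of this pair's gap lies beyond the 1.3 kcal/mol that eight of ten keep; the order of the two holds, with the methoxy member the lower at B3LYP-D3(BJ)/def2-SVP as at ωB97M-V/def2-TZVP.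

How often such an estimate holds was counted on some computed cases of the class; for further cases it may hold less often.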